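Look first at what is drawn on the board. The nitrone `[O-:7][N+:3]1=[CH:5]CCCC1` is a six-membered ring, with C5 double-bonded to N3 and O7 on N3. The alkyne `C[C:4]#[C:1]CC#N` has a methyl group on C4 and a cyanomethyl group on C1. In the second member, the alkyne `C[C:4]#[C:1]c1ncco1` has an oxazol-2-yl ring on C1 in its place. What happens to them? The reaction as drawn is `C1CC[CH:5]=[N+:3]([O-:7])C1.C[C:4]#[C:1]CC#N>>C[C:4]1=[C:1](CC#N)[O:7][N:3]2CCCC[C@@H:5]21`, and two bonds form, C5-C4 and O7-C1. So the one change sits on an atom that gains a bond.

What separates the two groups? In the cyanomethyl group, a saturated carbon stands between the cyano group and the triple bond, while the oxazol-2-yl ring is attached directly. The forecaster reasoned that the filled orbital of the dipole would meet the empty orbital of the alkyne. It argued that the directly attached ring would lower that empty orbital. The forecaster thought that the cyano group could act only through the bonds. It expected the oxazol-2-yl member to have the lower barrier, and it guessed a size for the gap as well.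

The setting, unless another is named: electronic energy, ωB97M-V/def2-TZVP//B3LYP-D3(BJ)/def2-SVP, the gas phase, with a barrier measured from the complex of the two partners. On the order of the two members, the blind forecast that the oxazol-2-yl member would have the lower barrier holds: the barrier in electronic energy above the complex of the two partners at ωB97M-V/def2-TZVP//B3LYP-D3(BJ)/def2-SVP in the gas phase for the cyanomethyl member, 20.0 kcal/mol, is higher than that for the oxazol-2-yl member, 18.3 kcal/mol. The blind forecast of 2.5 kcal/mol for the gap by which the oxazol-2-yl member would lie below the other, both barriers taken in electronic energy above the complex of the two partners at ωB97M-V/def2-TZVP//B3LYP-D3(BJ)/def2-SVP in the gas phase, came out 0.8 kcal/mol too large, which counts as a hit.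

So what does the swap on C1 do to the barrier? The barrier in electronic energy above the complex of the two partners at ωB97M-V/def2-TZVP//B3LYP-D3(BJ)/def2-SVP in the gas phase of the oxazol-2-yl member lies 1.7 kcal/mol below that of the cyanomethyl member.

Now turn to the two transition states, where the reacting atoms form a ring of five atoms. The bond orders are of Wiberg's kind, in the IAO basis, at B3LYP-D3(BJ)/def2-SVP. Your eye goes to O7-C1, the bond at the changed carbon, and then to C5-C4. How far has each come? The two members are about the same in the mean share of their change in bond order that the two forming bonds have made, the share of its change in bond order that C5-C4 has made and the share of its change in bond order that O7-C1 has made, all at the transition state. At the transition state of the cyanomethyl member, C5-C4 and O7-C1 are about equally far along. And where do you stand on the path? The transition state is early in both members.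

How evenly do the two bonds change? The synchronicity at the transition state of the oxazol-2-yl member, 0.84, is smaller than that at the transition state of the cyanomethyl member, 0.98.

Where does the step end? The reaction energy in electronic energy between the minima at the two ends of the path at ωB97M-V/def2-TZVP//B3LYP-D3(BJ)/def2-SVP in the gas phase for the oxazol-2-yl member, -42.9 kcal/mol, is lower than that for the cyanomethyl member, -39.9 kcal/mol.

Finally, take a last look at the two barriers. The cyanomethyl member has a barrier of 17.9 kcal/mol in electronic energy above the complex of the two partners at B3LYP-D3(BJ)/def2-SVP in the gas phase for the cyanomethyl member. The oxazol-2-yl member has a barrier of 16.1 kcal/mol in electronic energy above the complex of the two partners at B3LYP-D3(BJ)/def2-SVP in the gas phase for the oxazol-2-yl member.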